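Start with what sits around the reacting atoms in `[H]/N=C(N)/[N:9]=[C:3](\N)[C:7](=C)N`. C3 is the carbon of an amidine unit: it is drawn with a double bond to N9, it carries an amino group, and it is joined to C7. C7 is an alkene carbon with a terminal methylene end and an amino group of its own. N9 is an imine nitrogen, and its other neighbour is a carbon bearing an amino group and an imino group. In the product `[H]/N=C(\N)[N:9]([C:7](=C)N)[C-:3]=[NH2+]` the alkenyl carbon has moved over from carbon to nitrogen. C7-N9 forms. C3-C7 breaks. C3, C7 and N9 make up a ring of three atoms at the transition state. In the drawn product C3 has a formal negative charge and its amino nitrogen a formal positive one.

From these structures the forecaster reasoned that the electrons of the breaking bond would stay on C3. It reasoned that turning a neutral amidine into a charge-separated species like a carbene should be costly, so it expected the transition state to be late. The forecaster pictured C7 bridging C3 and N9 in a single arrangement, so it expected one stage and one transition state. It also expected the two bonds to change together, with neither one ahead. The forecaster thought the amino groups on C7 and C3 would help somewhat, and it expected the costly product and the three-membered arrangement to set the size of the barrier.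

Two conventions are needed to follow the path. On energies: unless something else is named, an energy here is an electronic energy at B3LYP-D3(BJ)/def2-SVP in the gas phase, and a barrier is counted from the minimum at the reactant end of the path. On the bonding: charges are IAO charges and bond orders are Wiberg bond orders in the IAO basis.

The place to look on the way up is the triangle itself, with the new contact from C7 to N9 set against the old link from C7 to C3: 25% into the stretch of the path in which the bonds change, the electronic energy at B3LYP-D3(BJ)/def2-SVP in the gas phase stands at 74.3 kcal/mol above the minimum at the reactant end of the path; C7-N9 is 1.79 Å long (bond order 0.37), C3-C7 is 1.54 Å long (0.87). What to look for next is the top of the climb. The calculation gives a 78.4 kcal/mol barrier in electronic energy above the minimum at the reactant end of the path at B3LYP-D3(BJ)/def2-SVP in the gas phase. A second functional on the same geometries gives a 78.2 kcal/mol barrier in electronic energy above the minimum at the reactant end of the path at ωB97M-V/def2-TZVP//B3LYP-D3(BJ)/def2-SVP in the gas phase. On the height: the blind forecast of 55.0 kcal/mol for the barrier in electronic energy above the minimum at the reactant end of the path at B3LYP-D3(BJ)/def2-SVP in the gas phase came out 23.4 kcal/mol too low.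

Where does the top lie in terms of bond changes? The calculation says that the transition state comes at 41% of the stretch of the path in which the bonds change. On its position: the blind forecast that the transition state would be late does not hold: judged by how far the bond changes have come, the transition state is central.

Do the two bonds move as one? For the new bond, C7-N9 reaches half of its change at 32% of the stretch of the path in which the bonds change. For the old bond, C3-C7 reaches half of its change at 51% of that stretch. On the sequence: the blind forecast that the two bonds would change together along the path does not hold: along the path C3-C7 lags behind C7-N9.

How many stages does the path have? On its shape: the forecast that the path would run in one stage holds: the path runs in one stage.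

That leaves the product end, where the things to check are the distance between C3 and C7 and the energy that remains: 99% into the stretch of the path in which the bonds change, the electronic energy at B3LYP-D3(BJ)/def2-SVP in the gas phase stands at 58.5 kcal/mol above the minimum at the reactant end of the path; C7-N9 is 1.46 Å long (bond order 0.95), C3-C7 is 2.20 Å long (0.06).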